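Two bonds have to be made in `C/[C:4](CC#N)=[S+:6]\[O-:7].FC(F)(F)[C:5]#[CH:3]>>C[C@:4]1(CC#N)[S:6][O:7][CH:3]=[C:5]1C(F)(F)F`: C4-C5 and O7-C3. None of the drawn bonds breaks outright. C4-S6 drops to a single bond, and C5-C3 drops to a double bond. The step drawn here, read from left to right, is a 1,3-dipolar cycloaddition of a sulfine (a thiocarbonyl oxide) to an alkyne.

In the sulfine `C/[C:4](CC#N)=[S+:6]\[O-:7]`, C4 carries a methyl group and a cyanomethyl group and is double-bonded to S6, and S6 is in turn bonded to O7. S6 bears a positive formal charge and O7 a negative one. The three atoms C4, S6 and O7 form the chain whose two ends take up the alkyne. In the alkyne `FC(F)(F)[C:5]#[CH:3]`, C3 carries a hydrogen, C5 carries the trifluoromethyl group, and a triple bond joins the two carbons. The drawn product `C[C@:4]1(CC#N)[S:6][O:7][CH:3]=[C:5]1C(F)(F)F` has a ring of five atoms, in the sequence C4, S6, O7, C3, C5 and back to C4. The pairing of the ends can be read from this sequence: C4 is joined to C5, the carbon with the trifluoromethyl group, and O7 is joined to C3, the carbon with the hydrogen. C4 therefore ends up with four different substituents, namely the methyl group, the cyanomethyl group, S6 and C5, and it is drawn with a defined configuration. The formal charges are gone in the drawn product. The methyl and cyanomethyl groups on C4 stand outside the ring, as does the trifluoromethyl group on C5.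

The structures leave several matters open. How high is the barrier on the way to the ring? Where along the path does the transition state lie? Do the two new bonds change together or one after the other? And how much energy does the step release?

Two conventions apply from here on. Unless something else is named, an energy here is an electronic energy at B3LYP-D3(BJ)/def2-SVP in the gas phase, and a barrier is counted from the complex of the two partners. Bond orders are Wiberg bond orders in the IAO basis.

The atoms to watch along the path are the pairs C4 with C5 and O7 with C3. At 2% of the stretch of the path in which the bonds change the electronic energy at B3LYP-D3(BJ)/def2-SVP in the gas phase is 9.6 kcal/mol above the complex of the two partners, with C4-C5 at 2.74 Å (bond order 0.05), O7-C3 at 2.42 Å (0.08).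

The next place to look is the saddle point, where the reacting atoms C4, C5, C3, O7 and S6 form a ring of five atoms. Where on the path does it come? The transition state comes at 37% of the stretch of the path in which the bonds change. Judged by how far the bond changes have come, the transition state is early. The climb to the saddle point comes out as a barrier of 18.3 kcal/mol in electronic energy above the complex of the two partners at B3LYP-D3(BJ)/def2-SVP in the gas phase. Repeated at a second level of theory, the climb is a barrier of 25.6 kcal/mol in electronic energy above the complex of the two partners at ωB97M-V/def2-TZVP//B3LYP-D3(BJ)/def2-SVP in the gas phase.

And the two new bonds? Along the path the bonds change in one stage. At the transition state, O7-C3 and C4-C5 are about equally far along. Each of them also has its own midpoint: O7-C3 is half changed at 49% of the stretch of the path in which the bonds change, and C4-C5 is half changed at 52% of that stretch.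

The same two distances are the ones to read toward the close of the stretch, now with the ring of C4, S6, O7, C3 and C5 in view. At 99% of the stretch of the path in which the bonds change the electronic energy at B3LYP-D3(BJ)/def2-SVP in the gas phase is 39.8 kcal/mol below the complex of the two partners, with C4-C5 at 1.65 Å (bond order 0.93), O7-C3 at 1.37 Å (1.09). At 99% of that stretch the path is not yet at its end: the energy there lies 21.1 kcal/mol above the minimum at the product end of the path. For the whole step, the calculation gives a reaction energy in electronic energy between the minima at the two ends of the path at B3LYP-D3(BJ)/def2-SVP in the gas phase that comes to -60.9 kcal/mol. A basis as small as def2-SVP describes oxidised sulfur poorly. With the geometries unchanged, a better level, ωB97M-V/def2-TZVP, gives this step a reaction energy of -51.7 kcal/mol.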